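What could the forecaster see, and what was hidden? It saw the two drawn structures, the list of bonds that change, and the method to be used. It saw no energy, no distance and no bond order.

The reactant is `CO[C:4](N)([N:2]=[C:5]=N)[CH:7]=O` and the product is `[H]/N=[C:5](\[N:2]=[C:4](\N)OC)[CH:7]=O`. In the reactant C4 carries a methoxy group, an amino group, the formyl carbon C7 and the nitrogen N2. N2 is doubly bonded to C5, and C5 is doubly bonded to a further nitrogen. Between the two drawings C4-C7 breaks and C5-C7 forms. The reacting atoms C4, N2, C5 and C7 make a ring of four atoms at the saddle point.

What did the forecaster make of this? The forecaster pictured a shift of the formyl group with N2 as the hinge. It reasoned that the carbonyl on C7 could lean toward C5 while the old bond stretched, so that the barrier would stay below that of a bare alkyl shift. The forecaster argued that the amino and methoxy groups would steady positive character on C4 as the bond to C7 weakened. It reasoned that C5 would be suited to accept the incoming carbon. The forecaster held that a four-centred carbon shift would still be costly, since the old bond would have to give way before C5 could be reached. The forecaster judged that the pull of a stable product and the demand of bridging would balance. It therefore expected both partial bonds to be stretched, with the forming bond expected to be the longer of the two.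

What must be known about the saddle point itself? The geometry comes to hand at once: the calculation gives lengths of 2.04 Å for C5-C7 and 2.20 Å for C4-C7 at the transition state. How far has each bond changed? A definition is needed: bond orders are Wiberg bond orders in the IAO basis and charges are IAO charges, at B3LYP-D3(BJ)/def2-SVP on the data set's geometries. With that in place, C5-C7 stands at 37% of its change in bond order at the transition state, and C4-C7 stands at 72% of its change in bond order. As an overall measure, on average the two forming and breaking bonds stand at 54% of their change in bond order.

How high is the saddle point? A convention is needed here: what follows is electronic energy at B3LYP-D3/TZVP in the gas phase wherever nothing else is named, with each barrier counted from the reactant as the data set optimised it on its own. The energies are the RGD1 data set's own, at B3LYP-D3/TZVP; the set assigned the saddle point to this reaction with a trained classifier and reports no path followed from it at a DFT level; bond orders and charges are ours, at B3LYP-D3(BJ)/def2-SVP on the data set's geometries. The calculation gives a barrier of 56.6 kcal/mol in electronic energy at B3LYP-D3/TZVP in the gas phase (above the reactant as the data set optimised it on its own). For the two sides it gives a reaction energy of -13.5 kcal/mol in electronic energy at B3LYP-D3/TZVP in the gas phase (between the molecules of the two sides, each as the data set optimised it on its own). For the way back it gives a reverse barrier of 70.1 kcal/mol in electronic energy at B3LYP-D3/TZVP in the gas phase (above the product as the data set optimised it on its own).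

Now the verdicts, item by item. On the height: the blind forecast of 31.0 kcal/mol for the barrier in electronic energy at B3LYP-D3/TZVP in the gas phase (above the reactant as the data set optimised it on its own) came out 25.6 kcal/mol too low. On the forming bond: the blind forecast of 2.12 Å for C5-C7 at the transition state came out 0.08 Å too long, which counts as a hit. On the breaking bond: the forecast of 2.00 Å for C4-C7 came out 0.20 Å too short. On the look of the saddle point: the blind forecast that the transition state would be central holds: this is a central transition state.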